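`C[C:8](=O)[O:5]/[CH:3]=[C:4](/CC#N)[C:1](C)=[O:6]>>C[C:8](=O)[O:6]/[C:1](C)=[C:4](/CC#N)[CH:3]=[O:5]`

`C[C:8](=O)[O:5]/[CH:3]=[C:4](/C(=O)C(F)(F)F)[C:1](C)=[O:6]>>C[C:8](=O)[O:6]/[C:1](C)=[C:4](/C(=O)C(F)(F)F)[CH:3]=[O:5]`

Read from left to right, both reactions drawn here are of one class: each is a 1,5-shift of an acyl group between the two oxygens of an enol ester of a 1,3-dicarbonyl compound.

What stays the same in the cyanomethyl member and the trifluoroacetyl member is the working part of the molecule. C3 carries one hydrogen and is double-bonded to C4. O5 sits on C3 and holds an acetyl group through its carbonyl carbon, C8. C4 also carries a methyl ketone, whose carbonyl carbon is C1 and whose oxygen is O6. Read in a line, O5, C3, C4, C1 and O6 form the chain that joins the two oxygens.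

The bond changes are the same in both reactions. O6-C8 forms and O5-C8 breaks in the same step. Inside the chain, C3-O5 rises to a double bond and C1-C4 rises to a double bond. C4-C3 drops to a single bond and O6-C1 drops to a single bond.

The one thing changed is the remaining group on C4. In the cyanomethyl member it is a methylene carrying a cyano group; in the trifluoroacetyl member it is a carbonyl carrying a trifluoromethyl group. Either group is attached to the middle atom of the chain. C4 belongs to neither the forming bond nor the breaking bond, and it stands next to C1 and C3, each of which carries one of the two oxygens.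

Each product is again an enol ester, with the acetyl group on O6, and C3 with its hydrogen and O5 is now an aldehyde. The group on C4 stays intact.

Gaps of 1.0 kcal/mol or less are left uncalled; the numbers compared are electronic energies in the gas phase; the energies at both levels rest on the geometries optimised at B3LYP-D3(BJ)/def2-SVP; a barrier means, for both members, the height above the reactant at its lowest located minimum.

The barriers at B3LYP-D3(BJ)/def2-SVP are 18.0 kcal/mol for the cyanomethyl member and 7.9 kcal/mol for the trifluoroacetyl member: the trifluoroacetyl member has the lower barrier, by 10.1 kcal/mol.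

The cyanomethyl member comes to a barrier of 17.9 kcal/mol at B3LYP-D3(BJ)/def2-TZVP, the trifluoroacetyl member to one of 8.9 kcal/mol: the trifluoroacetyl member has the lower barrier, by 9.0 kcal/mol.

From B3LYP-D3(BJ)/def2-SVP to B3LYP-D3(BJ)/def2-TZVP the cyanomethyl member's barrier moves by -0.1 kcal/mol and the trifluoroacetyl member's by +1.0 kcal/mol; taken as the trifluoroacetyl member's barrier less the cyanomethyl member's, the gap is -10.1 kcal/mol at B3LYP-D3(BJ)/def2-SVP and -9.0 kcal/mol at B3LYP-D3(BJ)/def2-TZVP, a move of 1.1 kcal/mol.

Across 311 counted pairs of 235 reactions in this class, 0.3 kcal/mol is the median size of a barrier's move and 0.3 kcal/mol that of a gap's; eight of ten gaps move by 0.7 kcal/mol or less; the order that is called at B3LYP-D3(BJ)/def2-SVP, in 175 pairs, stands at B3LYP-D3(BJ)/def2-TZVP in 144, is turned round in none and is too close to call in 31; this pair is one of those counted.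

Should a further pair of this class come up, carry the gap over from B3LYP-D3(BJ)/def2-SVP to B3LYP-D3(BJ)/def2-TZVP unchanged and allow 0.7 kcal/mol, which covers eight cases of ten; a barrier by itself moves by 0.3 kcal/mol in the median, no further than a gap (0.3 kcal/mol); these numbers are on the change of level alone, not on how true either level is.

This pair's gap moves by 1.1 kcal/mol, beyond the allowance of 0.7 kcal/mol; the pair's order holds: the trifluoroacetyl member has the lower barrier at B3LYP-D3(BJ)/def2-SVP and at B3LYP-D3(BJ)/def2-TZVP.

How often such an estimate holds was counted on some computed cases of the class; for further cases it may hold less often.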